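`O=C(C(F)(F)F)[C:9]1=[CH:2][C:6](=O)[C@@H:1]1F>>O=C(C(F)(F)F)/[C:9]([CH:2]=[C:6]=O)=[CH:1]/F`

`O=[C:6]1[CH:2]=[C:9](c2ccncc2)[C@@H:1]1F>>O=[C:6]=[CH:2]/[C:9](c1ccncc1)=[CH:1]\F`

Each of the two reactions drawn here, read from left to right, is an electrocyclic ring opening of a cyclobutenone to a vinylketene.

The core stays the same in both. In the trifluoroacetyl member and the 4-pyridyl member alike, the starting material is a cyclobutenone: a four-membered carbon ring holding a ketone and one ring double bond. Going round the ring, C6 is the ketone carbon, C2 carries a hydrogen, C9 is double-bonded to C2, and C1 joins C9 back to C6 and carries one fluorine and one hydrogen.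

The bond changes are the same as well. C6-C1 breaks, and no new bond forms between atoms that were apart. C2-C9 drops to a single bond, C6-C2 rises to a double bond, and C9-C1 rises to a double bond.

The one group that is changed stands on C9. In the trifluoroacetyl member it is a ketone carbonyl carrying a trifluoromethyl group; in the 4-pyridyl member it is a pyridine ring, joined through the carbon opposite its nitrogen. C9 is itself a reacting atom: it is bonded to C1, one end of the breaking bond, and both of its ring bonds change order.

Each product has an open chain where the ring stood. C2 and C6 make up a ketene end, with the oxygen on C6, and C1, with its fluorine and hydrogen, is an alkene carbon on C9. The group on C9 comes through unchanged.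

Electronic energy and the gas phase apply to every barrier here; which barrier is the lower is said only for gaps over 1.0 kcal/mol; both members' barriers are counted from the reactant at its lowest located minimum; both levels use one set of geometries, optimised at B3LYP-D3(BJ)/def2-SVP.

At B3LYP/def2-SVP the barrier is 32.1 kcal/mol for the trifluoroacetyl member and 34.3 kcal/mol for the 4-pyridyl member, a gap of 2.2 kcal/mol with the trifluoroacetyl member as the lower.

At B3LYP-D3(BJ)/def2-SVP, the trifluoroacetyl member has a barrier of 31.5 kcal/mol and the 4-pyridyl member one of 33.8 kcal/mol; the gap is 2.3 kcal/mol, and the lower barrier is the trifluoroacetyl member's.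

Set against B3LYP/def2-SVP, B3LYP-D3(BJ)/def2-SVP moves the trifluoroacetyl member's barrier by -0.6 kcal/mol and the 4-pyridyl member's by -0.5 kcal/mol; taken as the 4-pyridyl member's barrier less the trifluoroacetyl member's, the gap is +2.2 kcal/mol at B3LYP/def2-SVP and +2.3 kcal/mol at B3LYP-D3(BJ)/def2-SVP, a move of 0.1 kcal/mol.

Across 350 counted pairs of 307 reactions in this class, the same change of level moves a barrier by 0.6 kcal/mol in the median and a pair's gap by 0.3 kcal/mol, sizes without sign; eight of ten gaps move by 0.7 kcal/mol or less; 221 of the pairs have a gap that is called at B3LYP/def2-SVP: at B3LYP-D3(BJ)/def2-SVP the order is kept in 211 of these, turned round in none and too close to call in 10; this pair is one of those counted.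

If a further pair of this class is in question, what the gap is at B3LYP/def2-SVP serves as the estimate at B3LYP-D3(BJ)/def2-SVP, and eight of ten stay within 0.7 kcal/mol of that; against a gap's 0.3 kcal/mol, a barrier's own median move is 0.6 kcal/mol: twice as much or more; these numbers are on the change of level alone, not on how true either level is.

With 0.1 kcal/mol, the move of this pair's gap lies within the allowance of 0.7 kcal/mol; the order of the two holds, with the trifluoroacetyl member the lower at B3LYP/def2-SVP as at B3LYP-D3(BJ)/def2-SVP.

How often such an estimate holds was counted on some computed cases of the class; for further cases it may hold less often.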